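Here is the compound, drawn alike at start and finish: `[CH2:2]1[CH2:3][N:8]([C:7]([CH3:1])=O)[CH2:4][CH2:6][CH:5]1[c:9]1n(CCC(N[C@H]2C[C@H]3C(C)([C@@]2(CC3)C)C)=O)c2c(cccc2)n1`. Begin at the cage end, a bridged bicyclic frame of carbons with a pair of methyl groups on its bridge and another methyl group on a bridgehead. From the ring carbon beside that bridgehead, an amide nitrogen leads out to a carbonyl, and a short chain of methylene groups runs on to a ring nitrogen of the benzimidazole. The carbon between the benzimidazole nitrogens is C9. C9 is bonded to C5, and with C5 we reach the moving part, the ring C3-C2-C5-C6-C4-N8, closed by the bond between N8 and C3. N8 sits across the ring from C5 and carries the acetyl group, in which C7 holds the oxygen and the methyl carbon C1. What happens here is a piperidine ring moving out of its chair. The benzimidazole, the chain and the cage all hang from C5, and the acetyl group hangs from N8. The neural network potential OrbMol v2 produced both energies and geometries. The drawing leaves several things open. Which way does C9 point from C5 at the start? What shape does the ring reach? Does N8 stay flat as the ring folds, and does the amide stay flat about C7-N8? What does the trip cost, and what does the trip back cost? The chair is the one in which C9 on C5 is equatorial. A chair stands at the start and a twist-boat at the end. In the chair the total of the bond angles around N8 is about 360°, at the top of the barrier 360°, in the twist-boat about 355°. The departure from flat about C7-N8 measures about 0° at the top of the barrier. The potential aims to copy ωB97M-V in def2-TZVPD. Now for the energies. Numbers mean gas-phase electronic energy, measured from the starting form. The ring makes a climb of 6.9 kcal/mol to the saddle point. A single initial conformer lies behind the barrier. The step ends 2.6 kcal/mol above its start. The twist-boat then faces a return barrier of 4.3 kcal/mol. Other ways out of this chair, and the other chair, were not computed.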